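`Cc1c[nH]c2nc[n:10][c:5]([N:8]3[CH2:6][CH2:11][N:3]([C:1](N[C@H](C)c4ccccc4)=[O:2])[C@@H:9]([CH3:4])[CH2:7]3)c12`

A: On both sides of the step the bonds stay the same: the urea on N3, the fused pyrimidine bicycle on N8 through C5, and the methyl C4 on C9 all remain in place.

B: The molecule carries them like this: `Cc1c[nH]c2nc[n:10][c:5]([N:8]3[CH2:6][CH2:11][N:3]([C:1](N[C@H](C)c4ccccc4)=[O:2])[C@@H:9]([CH3:4])[CH2:7]3)c12`

A: What happens in that drawing?

B: What happens here is a piperazine ring passing out of its chair.

A: The ring runs C6-C11-N3-C9-C7-N8 and joins back through N8-C6, with every ring atom taking part.

B: The origin of both energies and geometries is OrbMol v2, which is a neural network potential.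

A: Seeing only the drawing and the motion, the forecaster judged both ring nitrogens inclined to flattened geometry: N3 as part of a urea, and N8 through conjugation with the electron-poor fused pyrimidine at C5, perhaps with some twist from the neighbouring ring methyl and the N10 side. Two flattened corners, the forecaster reasoned, made the chair softer than in cyclohexane, with less torsional strain to pay there, and so the barrier was placed clearly below that of a saturated carbocycle. C4 was taken to start axial, out of the plane of the urea and away from O2, and to stay roughly pseudo-axial along the path. The urea was not expected to rotate much, though it might tilt, and the heteroaryl group on N8 was expected to follow with small adjustments of its twist. The twist-boat, in the forecaster's view, gave up the staggering along C6-C11 and C9-C7 and brought cross-ring contacts, a penalty softened by the flattened nitrogens and the retained methyl position. The barrier was traced to the eclipsing of one carbon-carbon bond in a half-chair-like geometry.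

B: The calculation then gave its own picture. The two minima are a chair and a boat-like form. In the chair, C4 on C9 is axial. Whether this chair is the lower of the two was not computed.

A: What does the climb cost?

B: Energies are gas-phase electronic energy, counted from the starting form. The path passes over a saddle point 8.0 kcal/mol above the start. The path started from one initial conformer. The guess for the barrier, 8.5 kcal/mol, turned out 0.5 kcal/mol too high.

A: And the far end?

B: Counted from the start, the final form is 1.7 kcal/mol higher. On end minus start the forecaster said 4.0 kcal/mol, which is 2.3 kcal/mol too high. The boat-like form then faces 6.3 kcal/mol for the reverse step.

A: What does the ring do along the way?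

B: The total pucker of the ring moves from 0.53 Å through 0.50 Å at the transition state to 0.72 Å. At the saddle point the twist about C5-N8 (zero when flat) comes to about 20°. At the transition state the departure from flat about N3-C1 comes to about 5°.

A: Those readings cover the bonds to the bicycle and the urea.

B: The potential mimics ωB97M-V/def2-TZVPD.

A: What lies past the boat-like form?

B: The opposite chair lies beyond this step and was not computed.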